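The imine on the left has a methyl group and a hydrogen on its imine carbon, and its partner has a methylene end on a nitrogen whose neighbouring nitrogen bears two amino groups: `[H]/N=[CH:9]/[CH3:3].NN(N)[N:6]=[CH2:1]>>N=[C:9]=[CH2:3].NN(N)[NH:6][CH3:1]`. A carbon-hydrogen bond forms, a hydrogen-nitrogen bond forms, two carbon-hydrogen bonds break, a carbon-carbon single bond becomes a double bond and a carbon-nitrogen double bond becomes a single bond: this pattern the step shares with the other members of its class, steps that start from two molecules, all from a public data set, all recomputed at one level. For the class it counts which bonds change and which of them share an atom, nothing else in the molecules; no member has more than 9 non-hydrogen atoms.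

In the imine, C9 is the imine carbon and bears H9, and C3 is the methyl carbon, with H3 as one of its three hydrogens. The nitrogen doubly bonded to C9 carries a hydrogen of its own. In the partner, C1 is the methylene carbon, doubly bonded to N6, and N6 carries no hydrogen. C3-H3 breaks and H3-C1 forms, which links the methyl carbon of the imine to the methylene carbon of the partner through H3. C9-H9 breaks and H9-N6 forms, which links the imine carbon to the partner's nitrogen through H9. C3-C9 becomes a double bond, and C1-N6 becomes a single bond. At the saddle point, C1, N6, H9, C9, C3 and H3 form a ring of six atoms. The new molecules are a ketenimine, with C9 doubly bonded to C3 and to its nitrogen and C3 bearing two hydrogens, and a hydrazine-type product, with a new methyl group at C1 and the former H9 on N6.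

Both barriers count from the separated molecules, at B3LYP-D3(BJ)/def2-SVP in the gas phase, with geometries and harmonic frequencies of that level; in this class two molecules meet at the saddle point. To the electronic barrier is added the change in zero-point energy, the energy that a molecule's vibrations keep even at absolute zero. This step has an electronic barrier of 58.6 kcal/mol; with zero-point energy it stands at 54.8 kcal/mol: a correction of -3.8 kcal/mol. Counted over 43 of the class's steps, the correction has a median of -3.1 kcal/mol; the middle four fifths reach from -3.8 kcal/mol to -2.5 kcal/mol; the step told here lies at the lower end of that range. An estimate for a further step of the class: its electronic barrier with 3.1 kcal/mol taken off, give or take 0.7 kcal/mol; at least four counted steps in five bear that out. What the median correction gives here, 55.5 kcal/mol, misses the computed 54.8 kcal/mol by 0.7 kcal/mol: inside the margin. With the geometries unchanged, a better level, ωB97M-V/def2-TZVP, gives this step an electronic barrier of 67.3 kcal/mol.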